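The bonds to be made and broken are read off `C=C/[CH:2]=[N+:7](\C)[CH2-:4].C[C:5]#[C:9]Br>>C=C[C@H:2]1[N:7](C)[CH2:4][C:9](Br)=[C:5]1C`. As drawn, from left to right, this step is a 1,3-dipolar cycloaddition of an azomethine ylide to an alkyne. The ylide `C=C/[CH:2]=[N+:7](\C)[CH2-:4]` has C2 doubly bonded to N7, and N7 singly bonded to C4. N7 bears a methyl group and a formal positive charge, C4 is a methylene end with a formal negative charge, and C2 carries one hydrogen and a vinyl group. The alkyne `C[C:5]#[C:9]Br` has a triple bond between C5 and C9, with a methyl group on C5 and a bromine atom on C9. The product `C=C[C@H:2]1[N:7](C)[CH2:4][C:9](Br)=[C:5]1C` is a neutral dihydropyrrole, a five-membered ring with one nitrogen atom. C2-C5 forms, and C4-C9 closes the ring. The drawing severs no bond outright: C2-N7 drops to a single bond, and C5-C9 drops to a double bond, the one double bond of the ring. C2 becomes a stereocentre, drawn as a single enantiomer. N7 has three single bonds, to C2, to C4 and to its methyl group. C4 is a ring methylene between N7 and C9. Only the level of the energy changes: the geometries are those of B3LYP-D3(BJ)/def2-SVP; by reaction energy is meant the difference between the separate, relaxed molecules of the two sides; the comparison is of electronic energies in the gas phase. For this step the calculation gives a reaction energy of -75.2 kcal/mol at B3LYP/def2-SVP and of -83.8 kcal/mol at B3LYP-D3(BJ)/def2-SVP; the shift is -8.6 kcal/mol. Within the class, over 482 counted steps, shifts run from -9.2 kcal/mol to -6.0 kcal/mol in eight cases of ten, with a median of -7.4 kcal/mol; this step is among those counted and lies inside that span. For a further step of this class, the estimate of the reaction energy at B3LYP-D3(BJ)/def2-SVP is the value at B3LYP/def2-SVP less 7.4 kcal/mol, allowing 1.8 kcal/mol (how far the span above reaches from its median); that margin is on the change of level alone. Applied to this step, the rule turns -75.2 kcal/mol into -82.6 kcal/mol (less 7.4 kcal/mol), where B3LYP-D3(BJ)/def2-SVP gives -83.8 kcal/mol; the difference, 1.2 kcal/mol, is inside the margin.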